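`C[C:7]#[N+:3][S-:9].C[C:5](C)=[CH:2]C=O>>C[C:7]1=[N:3][S:9][C:5](C)(C)[C@H:2]1C=O`

`C[C:7]#[N+:3][S-:9].COC(=O)O[CH:2]=[C:5](C)C>>COC(=O)O[C@@H:2]1[C:7](C)=[N:3][S:9][C:5]1(C)C`

One class holds both reactions shown: taken from left to right as drawn, either one is a 1,3-dipolar cycloaddition of a nitrile sulfide to an alkene.

A single group separates the two structures: C2 of the alkene carries a formyl group in the formyl member and a methoxycarbonyloxy group in the methoxycarbonyloxy member. The formyl group is joined to C2 through its carbon atom, the methoxycarbonyloxy group through an oxygen atom. On the left-hand side of each reaction stand two molecules: the nitrile sulfide, with a triple bond C7-N3 and formal charges on N3 and S9, and the alkene, with its double bond C2-C5. On the right-hand side stands one molecule, a five-membered ring of three carbons, one nitrogen and one sulfur, free of formal charges. In both reactions the right-hand side has two bonds that the left-hand side lacks: C7-C2 and S9-C5. No bond is gone entirely: C2-C5 drops to a single bond, and C7-N3, triple on the left-hand side, is double on the right-hand side. On both sides of each reaction the varied group stands directly on C2, an atom whose bonds change; on the right-hand side C2 is a ring carbon bonded to C7 and C5.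

Reactants and products keep the structures optimised at B3LYP-D3(BJ)/def2-SVP, at whichever level their energy is computed; only the level changes; the reaction energies stay electronic and in the gas phase; two reaction energies within 1.0 kcal/mol of each other are too close to call; otherwise the more negative one is named as the lower; for both members the reaction energy is taken between the separate, relaxed molecules of the two sides, right-hand side less left-hand side.

At M06-2X/def2-TZVP the formyl member shows a reaction energy of -39.5 kcal/mol, the methoxycarbonyloxy member one of -41.4 kcal/mol; the methoxycarbonyloxy member's reaction energy is the lower of the two, by 1.9 kcal/mol.

Taken at ωB97M-V/def2-TZVP, the reaction energy is -45.4 kcal/mol in the formyl member's case and -48.3 kcal/mol in the methoxycarbonyloxy member's, so that the methoxycarbonyloxy member lies 2.9 kcal/mol lower.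

On paper, the methoxycarbonyloxy member's reaction forwards and the formyl member's backwards add up to an exchange, whose energy is the methoxycarbonyloxy member's reaction energy less the formyl member's.

On going from M06-2X/def2-TZVP to ωB97M-V/def2-TZVP the reaction energy of the formyl member shifts by -5.9 kcal/mol, the one of the methoxycarbonyloxy member by -6.9 kcal/mol: the difference goes from -1.9 kcal/mol to -2.9 kcal/mol, a change of 1.0 kcal/mol.

The count for this class covers 1,131 pairs built from 621 reactions: this change of level shifts a reaction energy by 6.0 kcal/mol and the difference within a pair by 0.4 kcal/mol, median sizes; in eight pairs out of ten the difference changes by at most 0.8 kcal/mol; for the 890 pairs that can be ranked at M06-2X/def2-TZVP, the ranking at ωB97M-V/def2-TZVP is the same in 823, reversed in none and too close to call in 67; this pair is part of that count.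

Looking ahead to the next pair of this class, the difference at M06-2X/def2-TZVP serves as the estimate at ωB97M-V/def2-TZVP, to within 0.8 kcal/mol eight times out of ten; of the 890 ranked pairs the ranking survives in 823; for a single reaction energy the median shift is 6.0 kcal/mol, two times the difference's 0.4 kcal/mol or more; what is measured is the change of level, not the error of either level.

The rule, applied to this pair, misses by 1.0 kcal/mol, outside the 0.8 kcal/mol allowed; the ranking is the same both times: the methoxycarbonyloxy member lies lower at M06-2X/def2-TZVP and at ωB97M-V/def2-TZVP.

How often such an estimate holds was counted on some computed cases of the class; for further cases it may hold less often.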